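The forecaster could see no number of the calculation; what it could see were the drawn structures, the bonds that change, the level and the medium. The step as drawn is `C/[CH:2]=[S+:5]/[O-:3].FC(F)(F)[C:1]#[C:4]C(F)(F)F>>C[C@@H:2]1[S:5][O:3][C:4](C(F)(F)F)=[C:1]1C(F)(F)F`. As drawn, from left to right, this step is a 1,3-dipolar cycloaddition of a sulfine (a thiocarbonyl oxide) to an alkyne. Partner A is `C/[CH:2]=[S+:5]/[O-:3]`, which bears C2, O3 and S5, and partner B is `FC(F)(F)[C:1]#[C:4]C(F)(F)F`, which bears C1 and C4.

What do the drawings themselves settle? In partner A, C2 carries a methyl group and a hydrogen and is double-bonded to S5. S5 carries the formal positive charge, and O3, bound to S5, carries the formal negative charge. In partner B, C1 and C4 are joined by a triple bond, and each of them bears a trifluoromethyl group. The product is a five-membered ring of C2, S5, O3, C4 and C1. In that ring, C2-C1 and O3-C4 are new bonds, C2-S5 has dropped to a single bond, and a double bond is drawn between C1 and C4. The drawings leave open how high the barrier stands, how long the forming bonds are at the transition state, and what that transition state looks like.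

What did the forecaster make of the two forming bonds? The forecaster reasoned that the filled frontier orbital of partner A would have its largest lobe on C2. It thought C2 would be the more nucleophilic end. It judged the oxygen end to be harder and less willing to bond to carbon. It expected the two trifluoromethyl groups to lower the empty orbital of partner B strongly and to make C1 and C4 electrophilic. It reasoned that the symmetric substitution would give no bias from that side. It concluded that C2-C1 should be noticeably shorter than O3-C4 at the transition state.

And the barrier and the look of the transition state? The forecaster expected the trifluoromethyl groups to splay outward as C1 and C4 rehybridize. It reasoned that this motion and the dipole character of partner A would fix the height of the barrier. The forecaster pictured both forming bonds clearly engaged at the transition state, and it judged that structure central.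

Now to the saddle point itself. The calculation locates it with a single imaginary frequency of 340i cm-1. Take the carbon-carbon contact: the optimised structure has C2-C1 at 2.39 Å at the transition state. The forecast of 2.20 Å for C2-C1 came out 0.19 Å too short. For scale, the path ends with C2-C1 at 1.52 Å at the product end of the path. On the oxygen side the same structure places O3-C4 at 2.00 Å at the transition state. The forecast of 2.40 Å for O3-C4 came out 0.40 Å too long. This contact ends the path with O3-C4 at 1.34 Å at the product end of the path.

The next question needs a scale for bonding. The bond orders are of Wiberg's kind, in the IAO basis and the charges are IAO charges, at B3LYP-D3(BJ)/def2-SVP. How far have the forming bonds come at the transition state? The bond order of C2-C1 at the transition state, 0.26, is smaller than that of O3-C4, 0.35. C2-C1 stands at 26% of its change in bond order at the transition state, and O3-C4 stands at 30% of its change in bond order. On average the two forming bonds stand at 28% of their change in bond order. The blind forecast that the transition state would be central does not hold: this is an early transition state. At the transition state, O3-C4 and C2-C1 are about equally far along. In the motion across the saddle point, C2-C1 makes up 47% of the stretching of the two forming bonds in the imaginary mode, and O3-C4 makes up 53% of the stretching of the two forming bonds in the imaginary mode. The other three bonds of the forming ring show a C2-S5 bond order of 1.42 at the transition state, a C1-C4 bond order of 2.42 and an S5-O3 bond order of 1.14. Along the path the bonds change in one stage.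

Which way has charge moved by this point? Partner A has given up 0.13 e of charge at the transition state, and partner B has taken up 0.13 e of charge at the transition state. Within partner A, the calculation takes C2 from -0.36 e on C2 at the reactant end of the path to -0.25 e on C2 at the transition state. O3 goes from -0.79 e on O3 at the reactant end of the path to -0.66 e on O3 at the transition state.

What remains is the energy of the step. Energies are given in free energy (low modes after Grimme, 1 atm) at ωB97M-V/def2-TZVP//B3LYP-D3(BJ)/def2-SVP in the gas phase, unless something else is named, and a barrier is counted from the complex of the two partners. Of the two frontier pairings, the gap from the HOMO of partner A to the LUMO of partner B at B3LYP-D3(BJ)/def2-SVP, 5.4 eV, is smaller than the gap from the HOMO of partner B to the LUMO of partner A at B3LYP-D3(BJ)/def2-SVP, 7.6 eV. Reaching the saddle geometry costs each partner something: the electronic distortion energy of partner B at B3LYP-D3(BJ)/def2-SVP in the gas phase, 12.6 kcal/mol, is larger than that of partner A, 8.9 kcal/mol. The 8.9 kcal/mol of electronic energy to distort partner A, the 12.6 kcal/mol of electronic energy to distort partner B and the electronic interaction energy of -18.6 kcal/mol between them add up to the barrier of 2.9 kcal/mol in electronic energy above the separated molecules at B3LYP-D3(BJ)/def2-SVP in the gas phase. Between the two ends of the path the calculation places a -48.5 kcal/mol reaction energy in free energy (low modes after Grimme, 1 atm) between the minima at the two ends of the path at ωB97M-V/def2-TZVP//B3LYP-D3(BJ)/def2-SVP in the gas phase. For the climb from the complex, it arrives at a 20.1 kcal/mol barrier in free energy (low modes after Grimme, 1 atm) above the complex of the two partners at ωB97M-V/def2-TZVP//B3LYP-D3(BJ)/def2-SVP in the gas phase. The blind forecast of 19.0 kcal/mol for the barrier in free energy (low modes after Grimme, 1 atm) above the complex of the two partners at ωB97M-V/def2-TZVP//B3LYP-D3(BJ)/def2-SVP in the gas phase came out 1.1 kcal/mol too low, which counts as a hit.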